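How far along its path does the saddle point of this cyanate step lie, and how does that compare with other steps of its kind?

Let us start with the ring in which the bonds change, and read it from the reaction as drawn: `c1ccc(C[C@@H:5]([CH:3]=[CH2:4])[O:8][C:7]#[N:6])cc1>>c1ccc(C/[CH:5]=[CH:3]/[CH2:4][N:6]=[C:7]=[O:8])cc1`. At the saddle point the reacting atoms form a ring of six atoms, and going round it you meet C4, C3, C5, O8, C7 and N6, with N6 and C4 closing the circuit.

The step drawn here, read from left to right, is a [3,3]-sigmatropic rearrangement of an allylic cyanate or thiocyanate to an isocyanate or isothiocyanate.

Now take the two molecules in turn. The reactant is `[CH2:4]=[CH:3][C@H:5](Cc1ccccc1)[O:8][C:7]#[N:6]`. In it, C5 is bonded to O8, O8 is bonded to C7, and C7 is triply bonded to N6: this is the cyanate group, with its cyano group on oxygen. C5 also carries C3, and C3 is doubly bonded to C4, which makes a vinyl group. The product is `[O:8]=[C:7]=[N:6][CH2:4]/[CH:3]=[CH:5]/Cc1ccccc1`. Here the terminal methylene C4 is bonded to N6, and the chain N6, C7, O8 is the isocyanate group, with a double bond on each side of C7.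

Comparing the two drawings gives the account of the bonds. One bond forms, N6-C4, between the two ends of the open chain. One bond breaks, O8-C5, and this frees the oxygen from the carbon that carried it. The other four bonds of the ring change their order. C7-O8 rises to a double bond. N6-C7 drops from a triple to a double bond. C5-C3 rises to a double bond, and C3-C4 drops to a single bond. The double bond has therefore moved along the three carbons.

What sits on the reacting atoms? C5 bears one hydrogen and a benzyl group, a methylene joined to a phenyl ring, and it is the only reacting atom with a carbon group outside the ring. No bond of that group changes. C3 bears one hydrogen, and C4 bears two. O8, C7 and N6 carry nothing else. C5 is a stereocentre in the reactant as drawn, and in the product it is an alkene carbon, with the new double bond drawn trans.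

How far a bond has come means the share that it has made of its change in Wiberg bond order between the path's two ends; energies are electronic, at B3LYP-D3(BJ)/def2-SVP, in the gas phase, counted from the minimum at the reactant end of the path. This step's barrier is 13.3 kcal/mol and its reaction energy -29.3 kcal/mol. The saddle point has N6-C4 at 2.45 Å (bond order 0.17) and O8-C5 at 2.05 Å (bond order 0.32). On the mean the two forming and breaking bonds have come 39% of their way at the saddle point; the 162 steps of its class computed alike show a median of 38%, eight of ten between 34% and 41%: this step lies inside that span. Halved at the median of their reaction energies, -29.8 kcal/mol, these steps show a median of 36% at the saddle points of the more downhill half and of 40% in the other half: in this class the bonds have come less far at the saddle points of the more downhill steps; this step is of the less downhill half. Over 87 classes computed alike the classes' saddle points lie at a median of 27% in the most downhill third of the classes, by their median reaction energies (-107.9 kcal/mol to -31.5 kcal/mol), of 39% in the middle third and of 51% in the third at the uphill end (-9.5 kcal/mol to +39.7 kcal/mol); this step's class, at -29.8 kcal/mol, stands in the middle third; for related steps textbooks know this direction, the more downhill the earlier the saddle point, as the Hammond postulate.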